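In `C[C:8](C)(C)[CH2:6][NH:5][O:1][CH:3]=O`, C8 carries three methyl groups and is bonded to the methylene carbon C6; C6 stands on the nitrogen N5, which bears one hydrogen and is bonded to O1, and O1 carries the formyl carbon C3. The step as drawn is `C[C:8](C)(C)[CH2:6][NH:5][O:1][CH:3]=O>>C[C:8](C)(C)[CH:3]=O.[O-:1][NH+:5]=[CH2:6]`. Comparing the two sides, C8-C3 forms, whereas C8-C6 and C3-O1 break, and C6-N5 rises to a double bond. The carbon C8, with its three methyl groups, passes from C6 to C3, and the other product holds C6, N5 and O1, with a formal positive charge on N5 and a formal negative charge on O1. At the saddle point the reacting atoms form a ring of five atoms. The saddle point and the minima on both sides were optimised at B3LYP-D3(BJ)/def2-SVP; every other level here is a single point on those geometries. How high does the saddle point stand above the reactant end of the path, what energy separates the two ends, and how far do both numbers differ from level to level?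

Unless something else is named, an energy here is an electronic energy at B3LYP-D3(BJ)/def2-SVP in the gas phase, and a barrier is counted from the minimum at the reactant end of the path. The calculation gives a barrier in electronic energy above the minimum at the reactant end of the path at B3LYP-D3(BJ)/def2-SVP in the gas phase that comes to 89.2 kcal/mol. For the two ends of the path, the optimised structures have a reaction energy in electronic energy between the minima at the two ends of the path at B3LYP-D3(BJ)/def2-SVP in the gas phase that comes to 25.1 kcal/mol.

On those geometries, the next level keeps the basis set of the optimisation and yields a barrier in electronic energy above the minimum at the reactant end of the path at B3LYP/def2-SVP//B3LYP-D3(BJ)/def2-SVP in the gas phase that comes to 91.5 kcal/mol. Beside it stands a reaction energy in electronic energy between the minima at the two ends of the path at B3LYP/def2-SVP//B3LYP-D3(BJ)/def2-SVP in the gas phase that comes to 23.2 kcal/mol. Going from B3LYP-D3(BJ)/def2-SVP to B3LYP/def2-SVP//B3LYP-D3(BJ)/def2-SVP, in electronic energy in the gas phase, raises the barrier, counted from the minimum at the reactant end of the path, by 2.3 kcal/mol.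

The remaining two levels share one basis set, a different one from that of the optimisation. The first of them brings a barrier in electronic energy above the minimum at the reactant end of the path at M06-2X/def2-TZVP//B3LYP-D3(BJ)/def2-SVP in the gas phase that comes to 96.2 kcal/mol, and its single points on the two minima give a reaction energy in electronic energy between the minima at the two ends of the path at M06-2X/def2-TZVP//B3LYP-D3(BJ)/def2-SVP in the gas phase that comes to 29.0 kcal/mol. Going from B3LYP-D3(BJ)/def2-SVP to M06-2X/def2-TZVP//B3LYP-D3(BJ)/def2-SVP, in electronic energy in the gas phase, raises the barrier, counted from the minimum at the reactant end of the path, by 7.1 kcal/mol. The second of them brings a barrier in electronic energy above the minimum at the reactant end of the path at ωB97M-V/def2-TZVP//B3LYP-D3(BJ)/def2-SVP in the gas phase that comes to 97.4 kcal/mol, and its single points on the two minima give a reaction energy in electronic energy between the minima at the two ends of the path at ωB97M-V/def2-TZVP//B3LYP-D3(BJ)/def2-SVP in the gas phase that comes to 28.3 kcal/mol. Going from B3LYP-D3(BJ)/def2-SVP to ωB97M-V/def2-TZVP//B3LYP-D3(BJ)/def2-SVP, in electronic energy in the gas phase, raises the barrier, counted from the minimum at the reactant end of the path, by 8.2 kcal/mol.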